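`CC(C)[C:7](C)=[CH2:6].FC(F)(F)[C:2](=[O:9])[O:1][OH:10]>>CC(C)[C@:7]1(C)[CH2:6][O:10]1.FC(F)(F)[C:2]([OH:9])=[O:1]`

`CC(C)[C:7](C)=[CH2:6].C[C:2](=[O:9])[O:1][OH:10]>>CC(C)[C@@:7]1(C)[CH2:6][O:10]1.C[C:2]([OH:9])=[O:1]`

One class holds both reactions shown: taken from left to right as drawn, either one is an epoxidation of an alkene by a peracid (the Prilezhaev reaction).

The trifluoromethyl member and the methyl member start from the same alkene: C6 is a methylene end, doubly bonded to C7, and C7 carries a methyl group and an isopropyl group. The partner on the left of each is a peracid, where C2 has a double bond to O9 and a single bond to O1, O1 is bonded to O10, and O10 to H10. On the right of each stand an epoxide and a carboxylic acid. The two epoxides are drawn as mirror images, but the hand is arbitrary: each reaction gives both enantiomers. Reading the bonds off the two sides, the change is the same in both members. New are C6-O10 and C7-O10, which close the epoxide ring on O10, and H10-O9, which puts the hydrogen on the acid. Gone are O10-O1 and O10-H10. C6-C7 drops to a single bond, C2-O9 drops to a single bond, and O1-C2 rises to a double bond. The one thing changed is the group on C2: a trifluoromethyl group in the trifluoromethyl member, a methyl group in the methyl member. On both sides it sits directly on C2, an atom whose bonds change, next to O1 and O9. On the left it is part of the peracid, on the right part of the carboxylic acid; the alkene and the epoxide do not contain it.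

Both reaction energies are defined alike: the difference between the separate, relaxed molecules of the two sides, with the left-hand side subtracted; lower means further towards the negative; at 1.0 kcal/mol or less apart, two reaction energies are too close to call; what is compared throughout is the electronic reaction energy in the gas phase; the same structures, those optimised at B3LYP-D3(BJ)/def2-SVP, are used at both levels.

At B3LYP-D3(BJ)/def2-SVP the trifluoromethyl member shows a reaction energy of -53.8 kcal/mol, the methyl member one of -50.2 kcal/mol: the trifluoromethyl member is lower in reaction energy by 3.6 kcal/mol.

At ωB97M-V/def2-TZVP, -55.4 kcal/mol is computed as the reaction energy of the trifluoromethyl member, -52.1 kcal/mol as that of the methyl member, so that the trifluoromethyl member lies 3.3 kcal/mol lower.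

The difference, the methyl member's reaction energy less the trifluoromethyl member's, is itself a reaction energy: that of a formal exchange, the methyl member's reaction run forwards and the trifluoromethyl member's run backwards.

From B3LYP-D3(BJ)/def2-SVP to ωB97M-V/def2-TZVP, -1.6 kcal/mol is the shift of the trifluoromethyl member's reaction energy and -1.9 kcal/mol that of the methyl member's; the difference reads +3.6 kcal/mol at B3LYP-D3(BJ)/def2-SVP and +3.3 kcal/mol at ωB97M-V/def2-TZVP and so changes by 0.3 kcal/mol.

For 570 pairs from 412 reactions of the class, 0.2 kcal/mol is the median size of a difference's change, 1.8 kcal/mol that of a reaction energy's shift; in eight pairs out of ten the change is 0.5 kcal/mol or less; for the 314 pairs that can be ranked at B3LYP-D3(BJ)/def2-SVP, the ranking at ωB97M-V/def2-TZVP is the same in 289, reversed in none and too close to call in 25; this pair was itself counted.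

On a further pair from this class, estimate the difference at ωB97M-V/def2-TZVP by the one at B3LYP-D3(BJ)/def2-SVP; eight times out of ten the two lie within 0.5 kcal/mol; the lower member stays the lower in 289 of 314 pairs that can be ranked; for a single reaction energy the median shift is 1.8 kcal/mol, two times the difference's 0.2 kcal/mol or more; the accuracy of either level is not what these counts test.

In this pair the difference changes by 0.3 kcal/mol, within the rule's 0.5 kcal/mol; the trifluoromethyl member stays the lower member, at B3LYP-D3(BJ)/def2-SVP and at ωB97M-V/def2-TZVP.

How often such an estimate holds was counted on some computed cases of the class; for further cases it may hold less often.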